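The nitrile sulfide `FC(F)[C:8]#[N+:7][S-:9]` is a chain of three reacting atoms, C8, N7 and S9. A difluoromethyl group sits on C8 at one end of the chain. S9 is the other end and has the formal negative charge, and N7 between them has the formal positive charge. The alkene `[CH:4]1=[C:2](c2ncco2)CCC1` is a five-membered carbocycle carrying an oxazolyl group. Its double bond is C2-C4. C2 bears the oxazolyl group and a ring methylene, and C4 bears one hydrogen and a ring methylene.

Which ends can meet? Each end of the chain can reach either alkene carbon, and that is the whole fork. On path 2, C8-C2 forms and S9-C4 forms: `FC(F)[C:8]#[N+:7][S-:9].c1coc([C:2]2=[CH:4]CCC2)n1>>FC(F)[C:8]1=[N:7][S:9][C@H:4]2CCC[C@@:2]12c1ncco1`. On path 1, C8-C4 forms and S9-C2 forms: `FC(F)[C:8]#[N+:7][S-:9].c1coc([C:2]2=[CH:4]CCC2)n1>>FC(F)[C:8]1=[N:7][S:9][C@:2]2(c3ncco3)CCC[C@H:4]12`. On both, C2-C4 drops to a single bond and C8-N7 drops to a double bond. The product of path 2 is `FC(F)[C:8]1=[N:7][S:9][C@H:4]2CCC[C@@:2]12c1ncco1`, with the oxazolyl group on C2 next to C8. The product of path 1 is `FC(F)[C:8]1=[N:7][S:9][C@:2]2(c3ncco3)CCC[C@H:4]12`, with the oxazolyl group on C2 next to S9.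

What might the structures alone suggest? The forecaster reasoned that C8 would make the shorter, stiffer bond and that S9, with its longer bond, would tolerate the quaternary centre at C2 better. It also reasoned that carbon-carbon bonding would run ahead of carbon-sulfur bonding and would leave partial positive character on the carbon still unbound to sulfur. The forecaster thought that this carbon would be C2 on path 1 and would draw support from the oxazolyl group. It thought that on path 2 this carbon would be C4 and would have no such support. The forecaster judged that the orbital match of S9 with C4 on path 2 would be outweighed. The forecaster expected that path 1 would have the lower barrier.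

What follows is electronic energy at ωB97M-V/def2-TZVP on geometries from B3LYP-D3(BJ)/def2-SVP in the gas phase wherever nothing else is named, with each barrier counted from the separated molecules. Turning to the two barriers, the blind forecast that path 1 would have the lower barrier does not hold: the barrier in electronic energy above the separated molecules at ωB97M-V/def2-TZVP//B3LYP-D3(BJ)/def2-SVP in the gas phase on path 2, 3.8 kcal/mol, and that on path 1, 4.3 kcal/mol, are about the same.

How far have the new bonds come at each transition state? Charges are IAO charges and bond orders are Wiberg bond orders in the IAO basis, at B3LYP-D3(BJ)/def2-SVP. Path 2 joins C8 to C2 and S9 to C4. C8-C2 has made 28% of its change in bond order at the transition state of path 2, and S9-C4 has made 30% of its change in bond order. At the transition state of path 2, S9-C4 and C8-C2 are about equally far along. Path 1 joins C8 to C4 and S9 to C2. C8-C4 has made 27% of its change in bond order at the transition state of path 1, and S9-C2 has made 15% of its change in bond order.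

Where do the two saddle points stand on their paths? The transition state is early in both paths.

How far apart do the two barriers stand? The barrier in electronic energy above the separated molecules at ωB97M-V/def2-TZVP//B3LYP-D3(BJ)/def2-SVP in the gas phase of path 1 and that of path 2 lie 0.5 kcal/mol apart, which counts as about the same. Path 2 and path 1 lie too close to name a winner.

What do the two ends of the nitrile sulfide carry at the saddle points? The charge on C8 at the transition state of path 2, 0.07 e, and that at the transition state of path 1, 0.05 e, are about the same. At the sulfur end, the charge on S9 at the transition state of path 2, 0.06 e, is more positive than that at the transition state of path 1, 0.02 e.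

Now the two fused products. The reaction energy in electronic energy between the separate, relaxed molecules of the two sides at ωB97M-V/def2-TZVP//B3LYP-D3(BJ)/def2-SVP in the gas phase on path 2, -58.3 kcal/mol, and that on path 1, -59.3 kcal/mol, are about the same.

And the barriers at the level used for the geometries? The barrier in electronic energy above the separated molecules at B3LYP-D3(BJ)/def2-SVP in the gas phase on path 1, -2.9 kcal/mol, is lower than that on path 2, -0.9 kcal/mol.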